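A: The problem as set. Take the step `N[C:9](=O)/[C:2](N)=[N:3]\[OH:1]>>N[C:9](=O)[OH:1].N[C:2]#[N:3]`, in which one molecule gives two. How high is the barrier, and what is the reaction energy? On the convention: barriers are counted from the reactant as the data set optimised it on its own; unless something else is named they are given in electronic energy, in the gas phase, at B3LYP-D3/TZVP. Bond orders and charges are ours, at B3LYP-D3(BJ)/def2-SVP on the geometries of the RGD1 data set; the energies are that set's own, at B3LYP-D3/TZVP; the set assigned the saddle point to this reaction with a trained classifier, and it reports no path followed from it at a DFT level.

B: Begin with the drawing. Which bonds have to change?

A: In the reactant C9 is the carbonyl carbon of the amide group and is bonded to C2. C2 bears an amino group and is doubly bonded to N3, and N3 bears the hydroxyl oxygen O1. In the products O1 sits on C9, and the second product keeps C2 and N3. So C9-O1 forms, C9-C2 breaks and O1-N3 breaks.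

B: And the shape of the saddle point?

A: C9, C2, N3 and O1 are the reacting atoms, and they close a ring of four atoms.

B: What would one say about the barrier from the structures alone?

A: The forecaster reasoned that the four-membered arrangement and the cleavage of a carbon-carbon bond should make the step costly. It thought that the weak nitrogen-oxygen bond would ease it. The forecaster argued that the lone pair on the hydroxyl oxygen should let it attack the carbonyl carbon, and that the amino group on C2 would push electron density toward N3. From this it expected the new carbon-oxygen bond to be somewhat advanced while the carbon-carbon bond was stretched but not gone.

B: Then the height.

A: For this step the calculation gives a 58.6 kcal/mol barrier in electronic energy at B3LYP-D3/TZVP in the gas phase (above the reactant as the data set optimised it on its own). On that height: the blind forecast of 42.0 kcal/mol for the barrier in electronic energy at B3LYP-D3/TZVP in the gas phase (above the reactant as the data set optimised it on its own) was 16.6 kcal/mol too low.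

B: And the geometry of the ring?

A: The saddle point shows C9-O1 at 1.65 Å and C9-C2 at 1.69 Å and O1-N3 at 1.98 Å at the transition state. On the forming bond: the forecast of 1.85 Å for C9-O1 was 0.20 Å too long. On the breaking carbon-carbon bond: the forecast of 1.95 Å for C9-C2 was 0.26 Å too long.

B: Lengths alone do not tell me how far each bond has changed. What do you use for that?

A: Bond orders, with this meaning: charges are IAO charges and bond orders are Wiberg bond orders in the IAO basis, at B3LYP-D3(BJ)/def2-SVP on the data set's geometries. On the forming bond and the carbon-carbon bond: C9-O1 stands at 56% of its change in bond order at the transition state, and C9-C2 stands at 33% of its change in bond order. For the bond between oxygen and nitrogen, O1-N3 stands at 55% of its change in bond order.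

B: How do the three compare?

A: C9-O1 is further along than C9-C2 at the transition state, and C9-O1 and O1-N3 are about equally far along at the transition state. As a single figure the calculation gives a synchronicity of 0.84 at the transition state.

B: What of C2-N3, which is drawn double in the reactant and triple in the product?

A: For it the calculation gives a bond order of 1.90 for C2-N3 at the transition state.

B: Where does the saddle point stand between the two sides?

A: On average the three forming and breaking bonds stand at 48% of their change in bond order, and the transition state is central.

B: The second thing asked is the reaction energy.

A: The calculation gives a -17.8 kcal/mol reaction energy in electronic energy at B3LYP-D3/TZVP in the gas phase (between the molecules of the two sides, each as the data set optimised it on its own).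

B: And the way back, from the two products?

A: There the calculation gives a reverse barrier in electronic energy at B3LYP-D3/TZVP in the gas phase (above the separate products, each as the data set optimised it on its own) that comes to 76.4 kcal/mol.

The answer: a barrier of 58.6 kcal/mol in electronic energy at B3LYP-D3/TZVP in the gas phase (above the reactant as the data set optimised it on its own); a reaction energy of -17.8 kcal/mol in electronic energy at B3LYP-D3/TZVP in the gas phase (between the molecules of the two sides, each as the data set optimised it on its own).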